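Let us start with what the board shows. In `CCO/[C:6]([C:7](=[O:3])CC)=[C:9](\C)[O:4][C:1](C)=O` an acetyl group sits on O4, O4 sits on C9, and C9 carries a methyl group and a double bond to C6. C6 in turn holds C7, the ketone carbon with O3 and an ethyl group. The acetyl carbon C1 has to move across: O3-C1 forms and O4-C1 breaks. As drawn in `CCO/[C:6]([C:9](C)=[O:4])=[C:7](\CC)[O:3][C:1](C)=O`, C7-C6 rises to a double bond, C9-O4 rises to a double bond, O3-C7 drops to a single bond and C6-C9 drops to a single bond.

What do we change? Only the group on C6: ethoxy in the member we just drew, difluoromethyl in `CC[C:7](=[O:3])/[C:6](=[C:9](/C)[O:4][C:1](C)=O)C(F)F`. C6 is an end of neither O3-C1 nor O4-C1. It stands in the middle of the chain O3-C7-C6-C9-O4, two bonds from each oxygen.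

From these structures the forecaster reasoned that negative charge would build on the chain at the transition state, with part of it on C6. The forecaster expected the difluoromethyl group to stabilize that charge through the sigma framework. An ethoxy oxygen should donate its lone pair into the chain of the reactant and stabilize the starting material, and that same donation should work against the charge at the transition state. The forecaster expected the difluoromethyl member to have the lower barrier, and it guessed a size for the gap between the two.

Barriers are counted from the reactant at its lowest located minimum; unless something else is named they are given in electronic energy, in the gas phase, at ωB97M-V/def2-TZVP//B3LYP-D3(BJ)/def2-SVP. On the direction of the effect, the blind forecast that the difluoromethyl member would have the lower barrier holds: the barrier in electronic energy above the reactant at its lowest located minimum at ωB97M-V/def2-TZVP//B3LYP-D3(BJ)/def2-SVP in the gas phase for the ethoxy member, 16.4 kcal/mol, is higher than that for the difluoromethyl member, 13.1 kcal/mol. The blind forecast of 2.5 kcal/mol for the gap by which the difluoromethyl member would lie below the other, both barriers taken in electronic energy above the reactant at its lowest located minimum at ωB97M-V/def2-TZVP//B3LYP-D3(BJ)/def2-SVP in the gas phase, came out 0.8 kcal/mol too small, which counts as a hit. Going from the ethoxy group to the difluoromethyl group on C6, the barrier in electronic energy above the reactant at its lowest located minimum at ωB97M-V/def2-TZVP//B3LYP-D3(BJ)/def2-SVP in the gas phase of the difluoromethyl member lies 3.3 kcal/mol below that of the ethoxy member.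

Now we look inside each transition state. Bond orders are Wiberg bond orders in the IAO basis, at B3LYP-D3(BJ)/def2-SVP. We take the bond that breaks, O4-C1, in one member and then the other. O4-C1 has made 50% of its change in bond order at the transition state of the ethoxy member, and O4-C1 has made 55% of its change in bond order at the transition state of the difluoromethyl member. In the ethoxy member we can set the two bonds at C1 against each other: O4-C1 and O3-C1 are about equally far along at the transition state of the ethoxy member. Then we turn to O3-C1 and to how evenly the bonds change. The two members are about the same in the mean share of their change in bond order that the two forming and breaking bonds have made, the share of its change in bond order that O3-C1 has made and the synchronicity, all at the transition state.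

Where on the path do the two saddle points sit? The transition state is central in both members. And where does the step end? The reaction energy in electronic energy between the separate, relaxed molecules of the two sides at ωB97M-V/def2-TZVP//B3LYP-D3(BJ)/def2-SVP in the gas phase for the ethoxy member, 0.6 kcal/mol, and that for the difluoromethyl member, 0.5 kcal/mol, are about the same.

One more look at the two barriers before we put the pen down. The barrier in electronic energy above the reactant at its lowest located minimum at B3LYP-D3(BJ)/def2-SVP in the gas phase for the difluoromethyl member, 11.2 kcal/mol, is lower than that for the ethoxy member, 14.0 kcal/mol.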